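`O=[N+:5]([O-])[C@:4](C1CC1)(C1OCCO1)[C:6](=[O:9])[O-:1]`

I start with C4. It carries four groups: the nitro group through N5, a cyclopropyl ring, a dioxolane ring, and the carboxylate carbon C6 with O9 and O1. As drawn, the negative charge of the carboxylate sits on O1, and N5 bears the formal positive charge of the nitro group. C4 has no hydrogen. I write the step down: `O=[N+:5]([O-])[C@:4](C1CC1)(C1OCCO1)[C:6](=[O:9])[O-:1]>>[O:9]=[C:6]=[O:1].[O-][N+:5]([O-])=[C:4](C1CC1)C1OCCO1`.

The step drawn here, read from left to right, is a loss of carbon dioxide from a nitroacetate anion.

One bond breaks, and that is C6-C4. I commit to that. C6 leaves with O9 and O1 as carbon dioxide. O1-C6 rises to a double bond. C4-N5 rises to a double bond too, and the double bond from N5 to oxygen drops to a single bond. On the right, the two oxygens on N5 are both drawn with a negative charge.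

What should this cost? The forecaster reasoned that the electron pair of the breaking bond stays on C4. The forecaster thought that the nitro group would spread the new charge at once. It expected the dioxolane ring to help hold negative charge on the carbon next to it. The forecaster argued that going from a tetrahedral to a planar C4 would ease the barrier and add to the energy released. It judged carbon dioxide to be a very stable fragment to leave behind. The forecaster reasoned that the medium would hold the compact carboxylate oxygens more strongly than the spread product charge, and it expected this to trim the energy released. The forecaster concluded that the barrier should be within reach at or near room temperature, and it expected the step to give off energy.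

Now I need an energy, so I fix my terms. Energies are given in electronic energy at ωB97M-V/def2-TZVP//B3LYP-D3(BJ)/ma-def2-SVP (with p functions on hydrogen) in a conductor-like polarizable continuum model of water and a barrier is counted from the reactant at its lowest located minimum, unless something else is named; the geometries were optimised in that medium too.

I begin with the bare saddle point. The step has a barrier that comes to 14.5 kcal/mol in electronic energy above the reactant at its lowest located minimum at ωB97M-V/def2-TZVP//B3LYP-D3(BJ)/ma-def2-SVP (with p functions on hydrogen) in a conductor-like polarizable continuum model of water.

The blind forecast of 22.0 kcal/mol for the barrier in electronic energy above the reactant at its lowest located minimum at ωB97M-V/def2-TZVP//B3LYP-D3(BJ)/ma-def2-SVP (with p functions on hydrogen) in a conductor-like polarizable continuum model of water came out 7.5 kcal/mol too high.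

I keep that figure and change the kind of energy, one term at a time. Zero-point energy is the vibrational energy that a molecule keeps even in its lowest vibrational state. With that term included, I write down a barrier that comes to 12.9 kcal/mol in electronic energy with zero-point energy above the reactant at its lowest located minimum at ωB97M-V/def2-TZVP//B3LYP-D3(BJ)/ma-def2-SVP (with p functions on hydrogen) in a conductor-like polarizable continuum model of water.

Enthalpy comes next, and I note a barrier that comes to 13.2 kcal/mol in enthalpy above the reactant at its lowest located minimum at ωB97M-V/def2-TZVP//B3LYP-D3(BJ)/ma-def2-SVP (with p functions on hydrogen) in a conductor-like polarizable continuum model of water.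

Then free energy. The harmonic treatment gives me a barrier that comes to 12.3 kcal/mol in free energy (harmonic, 1 atm) above the reactant at its lowest located minimum at ωB97M-V/def2-TZVP//B3LYP-D3(BJ)/ma-def2-SVP (with p functions on hydrogen) in a conductor-like polarizable continuum model of water.

I treat the low modes in the other way and get a barrier that comes to 12.5 kcal/mol in free energy (low modes after Grimme, 1 atm) above the reactant at its lowest located minimum at ωB97M-V/def2-TZVP//B3LYP-D3(BJ)/ma-def2-SVP (with p functions on hydrogen) in a conductor-like polarizable continuum model of water.

The standard state is my last switch. The harmonic line now reads as a barrier that comes to 12.3 kcal/mol in free energy (harmonic, 1 M) above the reactant at its lowest located minimum at ωB97M-V/def2-TZVP//B3LYP-D3(BJ)/ma-def2-SVP (with p functions on hydrogen) in a conductor-like polarizable continuum model of water.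

The low-mode line becomes a barrier that comes to 12.5 kcal/mol in free energy (low modes after Grimme, 1 M) above the reactant at its lowest located minimum at ωB97M-V/def2-TZVP//B3LYP-D3(BJ)/ma-def2-SVP (with p functions on hydrogen) in a conductor-like polarizable continuum model of water.

Where does the count begin? One molecule goes in, so I have no pair of partners to separate. The end of the path is a starting point of its own, and from there I find a barrier that comes to 14.5 kcal/mol in electronic energy above the minimum at the reactant end of the path at ωB97M-V/def2-TZVP//B3LYP-D3(BJ)/ma-def2-SVP (with p functions on hydrogen) in a conductor-like polarizable continuum model of water.

Last, I ask where the step leads.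

The path has a reaction energy of 3.1 kcal/mol in electronic energy between the minima at the two ends of the path at B3LYP-D3(BJ)/ma-def2-SVP (with p functions on hydrogen) in a conductor-like polarizable continuum model of water.

I also find a reaction energy of 5.9 kcal/mol in electronic energy between the minima at the two ends of the path at ωB97M-V/def2-TZVP//B3LYP-D3(BJ)/ma-def2-SVP (with p functions on hydrogen) in a conductor-like polarizable continuum model of water.

The step ends with a reaction energy of 9.6 kcal/mol in electronic energy between the separate, relaxed molecules of the two sides at ωB97M-V/def2-TZVP//B3LYP-D3(BJ)/ma-def2-SVP (with p functions on hydrogen) in a conductor-like polarizable continuum model of water.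

The blind forecast of -8.0 kcal/mol for the reaction energy in electronic energy between the separate, relaxed molecules of the two sides at ωB97M-V/def2-TZVP//B3LYP-D3(BJ)/ma-def2-SVP (with p functions on hydrogen) in a conductor-like polarizable continuum model of water came out 17.6 kcal/mol too low.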